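Student: Looking at `n1c(N(C)C)nc(N/N=C/c2ccc([CH:7]=[O:5])cc2)nc1N(C)C.N1(C)C(C)=C(C)N(C)[C:6]1.CO>>C[n+]1c(C)c(n(C)[c:6]1[C@@H:7](c1ccc(cc1)/C=N/Nc1nc(nc(N(C)C)n1)N(C)C)[O-:5])C.CO`, what do the bonds look like at the saddle point, and how high is the barrier?

Tutor: Begin with the groups on the reacting atoms. C7 is the aldehyde carbon: it carries one hydrogen, a double bond to O5 and a benzene ring. The opposite position of that ring bears a chain with two nitrogens, and this chain reaches a triazine ring with two dimethylamino groups. C6 is the carbene carbon of the tetramethylimidazolylidene. It lies in a five-membered ring between two nitrogens, each with a methyl group, and the other two ring carbons carry methyl groups as well. The methanol appears unchanged on both sides of the drawing.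

What happens here is an addition of an N-heterocyclic carbene to an aldehyde, with methanol beside the oxygen.

Now compare the two sides. C7-C6 forms, and C7-O5 drops to a single bond. The drawn product carries a formal negative charge on O5 and a formal positive charge on a ring nitrogen.

That leaves some open questions. How long is C7-C6 at the transition state? What bond orders do C7-C6 and C7-O5 have there? How high does the barrier lie, and where does the step finish?

Note that GFN2-xTB gave the bond orders, of Wiberg's kind. The optimised structures have C7-C6 measuring 2.08 Å at the transition state and C7-C6 at 1.53 Å in the path's last minimum. For the bond orders, the computation returns C7-C6 with a bond order of 0.38 in the transition state and C7-O5 with a bond order of 1.55.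

Next come the energies.

OrbMol v2 (a neural network potential) supplied energies and geometries. The potential imitates ωB97M-V with def2-TZVPD. A small network taught on similar steps at the potential's target DFT level corrected each electronic energy.

Gas-phase electronic energy is meant, counted from the minimum on the reactant side; at the reactant end the molecules form a single complex.

The calculation returns a barrier of 6.4 kcal/mol. One arrangement and conformer of the partners was followed, and a lower one is not ruled out.

Computed for the step as a whole is a -6.3 kcal/mol reaction energy between the minima at either end, where the products stay together as one complex. Not drawn is a hydrogen bond at all three points, from a hydroxyl hydrogen of the methanol to O5.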